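In `Cl[C:4]#[N+:1][O-:8].[CH2:3]=[O:2]>>Cl[C:4]1=[N:1][O:8][CH2:3][O:2]1` two bonds have to be made, C4-O2 and O8-C3, and no pair of bonded atoms is parted. The step drawn here, read from left to right, is a 1,3-dipolar cycloaddition of a nitrile oxide to a carbonyl group. The left side holds two molecules. The nitrile oxide `[O-:8][N+:1]#[C:4]Cl` is an open chain running from chlorine through C4 and N1 to O8, with C4 and N1 joined by a triple bond, a formal positive charge on N1 and a formal negative charge on O8. Formaldehyde `[CH2:3]=[O:2]` brings the carbonyl group, with C3 double-bonded to O2 and two hydrogen atoms on C3. The right side holds one neutral molecule, `Cl[C:4]1=[N:1][O:8][CH2:3][O:2]1`, with a five-membered ring. The new bond C4-O2 links the carbon end of the chain to the carbonyl oxygen, and the new bond O8-C3 links the oxygen end of the chain to the carbonyl carbon. C4-N1 drops to a double bond, and O2-C3 drops to a single bond. Both formal charges are gone on the product side. The level is B3LYP-D3(BJ)/def2-SVP in the gas phase, for geometries and harmonic frequencies too; in this class two molecules become one; each reaction energy is the difference between the separate, relaxed molecules of the two sides: what the product side has, less what the reactant side has. This step has an electronic reaction energy of -42.4 kcal/mol; with zero-point energy it stands at -37.2 kcal/mol: a correction of +5.2 kcal/mol. Joining two molecules into one turns part of their free motion into vibrations; each vibration holds zero-point energy even at absolute zero, and the product side carries more of that energy. For the 22,029 computed steps of whatever class in which two molecules become one, the largest with 28 non-hydrogen atoms, the median of the corrections is +4.5 kcal/mol and four in five fall between +3.4 kcal/mol and +5.6 kcal/mol; for a similar step of a class not counted here: add 4.5 kcal/mol to its electronic reaction energy; margin 1.1 kcal/mol. That margin comes from the classes counted, most of them cycloadditions, and holds less often outside them. In this one class 73 steps are counted: median correction +3.8 kcal/mol, four fifths of them between +3.1 kcal/mol and +4.8 kcal/mol; this step lies over that range. To estimate the reaction energy with zero-point energy of a further step of this class, add 3.8 kcal/mol to its electronic reaction energy and allow 1.0 kcal/mol, as far as that range reaches from the median; it is the correction's spread that the margin measures: how accurate the reaction energy is at this level is another matter. Worked on this step, the rule by the count of molecules gives -37.9 kcal/mol; computed: -37.2 kcal/mol; 0.7 kcal/mol apart, inside the count's margin of 1.1 kcal/mol. With the class known, -42.4 kcal/mol plus 3.8 kcal/mol comes to -38.6 kcal/mol, which leaves 1.4 kcal/mol to the computed -37.2 kcal/mol, outside the class's margin of 1.0 kcal/mol; the nearer estimate is the coarser one. This step's electronic reaction energy is better taken from ωB97M-V/def2-TZVP, which on the same geometries gives -50.9 kcal/mol.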